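I write the step down as drawn: `C(C)(c1cc([c:8]c(N(C[CH:9]=[CH2:4])C(N[C@@H]2CCCC[C@H]2CN2CCC[C@@H](Cc3ccc(F)cc3)C2)=O)c1)C(C)=O)=O>>c1(F)ccc(C[C@H]2CN(CCC2)C[C@H]2[C@H](NC(N3C[C@@H:9]([c:8]4c3cc(cc4C(=O)C)C(=O)C)[CH2:4])=O)CCCC2)cc1`. One bond has to form: C9-C8. No bond breaks in the drawing. C4-C9 becomes a single bond.

Now the neighbours. C8 is a carbon of the benzene ring with an open valence, and it carries no hydrogen. One ring neighbour of C8 bears an acetyl group. The other bears a nitrogen. That nitrogen holds the allyl group and the carbonyl of the urea. C9 is the inner carbon of the allyl double bond, and C4 is the terminal one. One methylene lies between C9 and the nitrogen. So the allyl chain reaches back to C8 from the neighbouring ring atom. In the product C8 is bonded to C9, C4 lies outside the new ring, and C4 is a methylene end with the open valence. The drawing shows a closure of a five-membered ring by an aryl radical on an allyl group.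

I turn to the transition state with two questions. How far apart are C9 and C8 there? Has C4-C9 changed at all? The computed structure has a C9-C8 separation of 2.29 Å in the transition structure, with C4-C9 of length 1.34 Å at the saddle. The reactant has a C4-C9 length of 1.33 Å at the path's reactant end. The product has C4-C9 at 1.49 Å at the path's end, beside C9-C8 of length 1.53 Å at the path's end.

I need energies now: the measure is gas-phase free energy (low modes treated after Grimme, 298 K, 1 atm), from the path's first minimum. The source of both geometries and energies is a neural network potential, OrbMol v2. How high is the climb? The step needs a barrier of 1.9 kcal/mol. Where does the step end? The calculation assigns it a -31.5 kcal/mol reaction energy between the path's two minima. The barrier comes from one starting conformer. The potential mimics ωB97M-V with def2-TZVPD.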